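`CC(C)Cc1cccc[c:2]1[C:3](=O)[N:5]=[N+:1]=[N-:9]`

C2-N5, C2-C3 and N5-N1 are the bonds to be made and broken in `CC(C)Cc1cccc[c:2]1[C:3](=O)[N:5]=[N+:1]=[N-:9]>>CC(C)Cc1cccc[c:2]1[N:5]=[C:3]=O.[N:1]#[N:9]`. The step drawn here, read from left to right, is a Curtius rearrangement. The reactant is an acyl azide built on a benzene ring. Of the six ring carbons, four bear hydrogen and one bears an isobutyl group. The sixth, C2, stands next to the carbon with the isobutyl group and carries the carbonyl carbon C3. C3 is bonded to C2, to N5 and, by a double bond, to an oxygen atom. N5 is the inner nitrogen of the azide chain N5, N1, N9, with a single bond to C3 and a double bond to N1. N1 carries a formal positive charge, and the terminal atom N9 carries a formal negative charge; N1-N9 is drawn as a double bond. The five labelled atoms thus form an unbranched chain: C2, C3, N5, N1, N9. C2-C3 breaks and C2-N5 forms, so C2 exchanges the carbon C3 for the nitrogen N5 as its substituent. N5-N1 breaks, and this separates N1 and N9 from the rest of the molecule. C3-N5 rises to a double bond, and N1-N9 rises to a triple bond. All of these changes belong to the same step. The isobutyl group and the four ring hydrogens carry no bond change. What is new in the isocyanate `CC(C)Cc1cccc[c:2]1[N:5]=[C:3]=O` is a ring carbon C2 bonded to N5, and a C3 that bears two double bonds, one to N5 and one to oxygen. The second product, `[N:1]#[N:9]`, is dinitrogen, made up of N1 and N9 with no formal charges. B3LYP-D3(BJ)/def2-SVP for energies, geometries and harmonic frequencies alike, an ideal gas at 298.15 K and 1 atm; in this class one molecule passes through the saddle point, and barriers count from the reactant at its lowest located minimum. From electronic to Gibbs free energy a barrier adds three changes: zero-point energy, thermal enthalpy, and entropy times minus the temperature. This reaction's barrier: 37.4 kcal/mol in electronic energy, 33.2 kcal/mol in free energy; the correction is -4.2 kcal/mol. By itself the entropy term is -1.6 kcal/mol: on one molecule's way to the saddle point, translation and nearly all rotation stay as they were. In the 220 reactions counted for this class the median correction is -3.6 kcal/mol, four in five from -4.9 kcal/mol to -3.1 kcal/mol; here it lies inside that range. What to try on a further reaction of the class: take off 3.6 kcal/mol, allow a margin of 1.3 kcal/mol; at least four cases in five stayed inside that. 37.4 kcal/mol less 3.6 kcal/mol leaves 33.8 kcal/mol; computed: 33.2 kcal/mol; the gap, 0.6 kcal/mol, lies inside the margin.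

How often such an estimate holds was counted on some computed cases of the class; for further cases it may hold less often.

With the geometries unchanged, a better level, ωB97M-V/def2-TZVP, gives this step an electronic barrier of 28.6 kcal/mol.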